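`[H]/[N:6]=[CH:3]\C=C.[H]/N=[CH:4]\[NH:8]C`

Which bonds have to be made and broken among C3, C4, N6 and N8 is read off the reaction `[H]/[N:6]=[CH:3]\C=C.[H]/N=[CH:4]\[NH:8]C>>[H]/N=[CH:4]\[CH:3](C=C)[NH:6][NH:8]C`. What changes in this step is this: a carbon-carbon bond forms, a nitrogen-nitrogen bond forms, a carbon-nitrogen bond breaks and a carbon-nitrogen double bond becomes a single bond; the class of this step holds steps that start from two molecules, taken from a public data set and computed anew, that share one pattern of such changes with it. Membership goes by the changing bonds and by which of them share an atom, not by what else the molecules bear; the largest member has 10 non-hydrogen atoms. One molecule is an imine: C3 carries one hydrogen and a vinyl group and is double-bonded to N6, which carries one hydrogen. The other molecule is built on C4, which carries one hydrogen, a double bond to an unlabelled nitrogen with its own hydrogen, and a single bond to N8; N8 carries one hydrogen and a methyl group. C4-C3 forms between the two carbons, and N8-N6 forms between the two nitrogens. N8-C4 breaks, and C3-N6 drops to a single bond. C3, N6, N8 and C4 are the reacting atoms, and at the saddle point they form a ring of four atoms. The product is an open chain: C3 now bears C4, N6, its vinyl group and its hydrogen; C4 bears C3 in place of N8; N6 bears C3, N8 and its hydrogen; N8 bears N6 in place of C4, beside its methyl group and its hydrogen. Gas phase, electronic energies, barriers from the separated molecules; the geometries come from B3LYP-D3(BJ)/def2-SVP. This step's barrier reads 72.8 kcal/mol at B3LYP-D3(BJ)/def2-SVP and 76.1 kcal/mol at ωB97M-V/def2-TZVP, a move by +3.3 kcal/mol. That move has a median of +6.7 kcal/mol in its class (44 steps computed alike) and runs from +4.8 kcal/mol to +9.7 kcal/mol in eight of ten: this step lies under the lower end of that span. For a next step of this class computed alike, add the class's median to its barrier at B3LYP-D3(BJ)/def2-SVP and allow 3.0 kcal/mol either way for the barrier at ωB97M-V/def2-TZVP: of the steps counted, eight of ten or more bear that out. This step's own barriers, 72.8 kcal/mol at B3LYP-D3(BJ)/def2-SVP and 76.1 kcal/mol at ωB97M-V/def2-TZVP, differ by 3.3 kcal/mol; adding the median gives 79.5 kcal/mol and leaves 3.4 kcal/mol: outside the allowance; here the barrier at B3LYP-D3(BJ)/def2-SVP taken as it is lies nearer than the sum. This step is itself among the 44 steps counted.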